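Look at the drawing with me, `C1=NC[CH2:1][O:6]1>>C1=NC[C-:1]=[O+:6]1.[H][H]`: the reacting carbon C1 is a methylene group that carries H1a and H1b, and next to it sit the ring oxygen O6 and a second methylene group, which bears the ring nitrogen. The steps of one class all share one pattern of changing bonds between the same elements; in this step a hydrogen-hydrogen bond forms, two carbon-hydrogen bonds break and a carbon-oxygen single bond becomes a double bond; the members are steps that start from one molecule, taken from two public data sets and computed anew. The class takes in which changing bonds share an atom and leaves out all else in a structure; in size the members go up to 8 non-hydrogen atoms.

What is the reactant? You have one neutral molecule, `C1=NC[CH2:1][O:6]1`, with a ring of five atoms: three carbons, one nitrogen and one oxygen. O6 joins C1 to the remaining ring carbon, which carries one hydrogen and a double bond to the nitrogen. Which atoms react? C1-H1a breaks and C1-H1b breaks, both at the one carbon, and H1a-H1b forms. The two hydrogens leave as a separate molecule, `[H][H]`. What stands at O6 in the reactant? It has two single bonds, one of them to C1. C1-O6 rises to a double bond. And what is new in the other product, `[C-:1]1=[O+:6]C=NC1`? C1 now bears no hydrogen and a formal negative charge, and O6 bears a formal positive charge.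

In this class one molecule passes through the saddle point; its barriers here are measured from the minimum at the reactant end of the path, at B3LYP-D3(BJ)/def2-SVP, gas phase, on that level's own geometries and harmonic frequencies. At absolute zero the vibrations still hold energy, the zero-point energy; its change up to the saddle point corrects the electronic barrier. This step's barrier: 89.9 kcal/mol in electronic energy, 83.3 kcal/mol with zero-point energy; the correction is -6.6 kcal/mol. The class is counted over 64 steps: their median correction is -6.6 kcal/mol, and four in five of them fall between -7.0 kcal/mol and -6.3 kcal/mol; the step told here lies inside that range. The rule to carry over: electronic barrier less 6.6 kcal/mol gives the barrier with zero-point energy, within 0.4 kcal/mol for at least four in five counted steps. 89.9 kcal/mol less 6.6 kcal/mol leaves 83.3 kcal/mol; computed: 83.3 kcal/mol; the gap, 0.0 kcal/mol, lies inside the margin.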